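Which bonds change in the step `C/[N:8]=[CH:7]/[CH:3]=[CH:9]\[O:1][C:6](=O)C1CCCC1>>C[N:8](/[CH:7]=[CH:3]\[CH:9]=[O:1])[C:6](=O)C1CCCC1`, and what does the calculation give for it?

On the left, a methyl group sits on the imine nitrogen N8, whose double bond runs to C7. A chain of three carbons, C7, C3 and C9, leads from N8 to O1, and the C3-C9 bond is drawn double. O1 is the ester oxygen of an enol ester: it is bound to C9 and to the acyl carbon C6, and C6 carries a carbonyl oxygen and a cyclopentyl group. N8 has no bond to C6 in this molecule.

The step drawn here, read from left to right, is a 1,5-shift of an acyl group from oxygen to nitrogen.

On the right, C6 is the carbonyl carbon of an amide, with N8 as its nitrogen, and C9 is the carbon of an aldehyde, with O1 as its oxygen. Of the bonds drawn, N8-C6 is new on the product side and O1-C6 is gone. Along the chain, N8-C7 drops to a single bond, C7-C3 rises to a double bond, C3-C9 drops to a single bond and C9-O1 rises to a double bond.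

In this class one molecule becomes another; the geometries, the harmonic frequencies and the energies all come from one level, B3LYP-D3(BJ)/def2-SVP in the gas phase; the two reaction energies told here are taken between the reactant and the product, each at its lowest located minimum, as the product side's energy less the reactant side's; 298.15 K, every species an ideal gas at 1 atm. In electronic energy the reaction energy is -7.8 kcal/mol, in free energy -6.1 kcal/mol: this step's correction comes to +1.7 kcal/mol. The entropy term alone comes to +1.0 kcal/mol: as many molecules leave as entered, and what changes is mostly vibration; the remaining +0.7 kcal/mol of the correction comes from zero-point energy and thermal enthalpy. Class aside, over 14,077 computed steps in which one molecule becomes another, none larger than 26 non-hydrogen atoms, 0.0 kcal/mol is the median correction, and from -1.7 kcal/mol to +2.8 kcal/mol lie four in five; for a step whose class is not counted, that gives: the electronic reaction energy as it stands, margin 2.8 kcal/mol. Counting this class alone, 156 steps give a median correction of +1.4 kcal/mol, four in five between +0.5 kcal/mol and +2.4 kcal/mol; this step's own correction lies inside that range. The class's rule gives a further step's reaction energy in free energy as its electronic reaction energy plus 1.4 kcal/mol, give or take 1.0 kcal/mol (how far that range reaches from its median); both margins are on the correction between the two kinds of energy, neither on the level's own error. This step by the coarser rule: -7.8 kcal/mol unchanged, against -6.1 kcal/mol from the calculation, a gap of 1.7 kcal/mol, inside that rule's margin of 2.8 kcal/mol. By the class's rule the estimate is -7.8 kcal/mol plus 1.4 kcal/mol, or -6.4 kcal/mol: a gap of 0.3 kcal/mol to the computed -6.1 kcal/mol, inside that rule's margin of 1.0 kcal/mol; here the class's rule comes nearer.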